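Let us put the step on the board: `COC(=O)[c:8]1[cH:3][cH:5]o[cH:1]1.FC(F)[CH:4]=[O:9]>>COC(=O)[C:8]1=[CH:3][C@@H:5]2O[C@H:1]1[O:9][C@H:4]2C(F)F`. The bonds to be made are C5-C4 and C1-O9, and we mark them in colour. Nothing is drawn as breaking outright, yet the drawing asks for changes on the way across: C4-O9 drops to a single bond, C5-C3 drops to a single bond, C8-C1 drops to a single bond, and C3-C8 rises to a double bond.

Look at the partners. In `COC(=O)[c:8]1[cH:3][cH:5]o[cH:1]1` the five-membered ring holds the ring oxygen, C1, C8, C3 and C5, with the ester group on C8. C1 and C5 are the two carbons joined to the ring oxygen, and they are the ones that take up the new bonds. In `[O:9]=[CH:4]C(F)F` the carbon C4 carries the difluoromethyl group and is double-bonded to O9. In the product `COC(=O)[C:8]1=[CH:3][C@@H:5]2O[C@H:1]1[O:9][C@H:4]2C(F)F` C1 and C5 are bridged twice, once by the old ring oxygen and once through O9 and C4, and the ester group stands on the double bond C3-C8.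

The step drawn here, read from left to right, is a hetero-Diels-Alder reaction of a diene with a heterodienophile.

The saddle point and the minima on both sides were optimised at B3LYP-D3(BJ)/def2-SVP. At that saddle point the reacting atoms form a ring of six atoms, and the arrangement is exo. How high is the barrier of the step? How much energy does the step give back, if any? And how far does each number differ from level to level?

What follows is electronic energy at B3LYP-D3(BJ)/def2-SVP in the gas phase, with each barrier counted from the separated molecules, wherever nothing else is named. The optimised structures give a barrier of 16.8 kcal/mol at B3LYP-D3(BJ)/def2-SVP in the gas phase, in electronic energy, above the separated molecules. For the step from end to end we get a reaction energy of -0.8 kcal/mol at B3LYP-D3(BJ)/def2-SVP in the gas phase, in electronic energy, between the separate, relaxed molecules of the two sides.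

Now we leave the structures alone and change the level. The saddle point now comes out with a barrier of 19.8 kcal/mol at M06-2X/def2-TZVP//B3LYP-D3(BJ)/def2-SVP in the gas phase, in electronic energy, above the separated molecules. For the two sides we write down a reaction energy of -2.9 kcal/mol at M06-2X/def2-TZVP//B3LYP-D3(BJ)/def2-SVP in the gas phase, in electronic energy, between the separate, relaxed molecules of the two sides. From B3LYP-D3(BJ)/def2-SVP to M06-2X/def2-TZVP//B3LYP-D3(BJ)/def2-SVP the barrier, counted from the separated molecules, rises by 3.0 kcal/mol; both barriers are in electronic energy in the gas phase.

Last on the board, the saddle point carries a barrier of 18.8 kcal/mol at ωB97M-V/def2-TZVP//B3LYP-D3(BJ)/def2-SVP in the gas phase, in electronic energy, above the separated molecules. The two sides come out with a reaction energy of -4.3 kcal/mol at ωB97M-V/def2-TZVP//B3LYP-D3(BJ)/def2-SVP in the gas phase, in electronic energy, between the separate, relaxed molecules of the two sides. From B3LYP-D3(BJ)/def2-SVP to ωB97M-V/def2-TZVP//B3LYP-D3(BJ)/def2-SVP the barrier, counted from the separated molecules, rises by 2.0 kcal/mol; both barriers are in electronic energy in the gas phase.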